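`C=C[N:7]=[N+:8]=[N-:3].CC[C:4](C)=[CH2:9]`

The alkene `[CH2:9]=[C:4](C)CC` is common to both reactions, and in both an azide chain, N7, N8 and N3, adds across its double bond. Two bonds form in each case: N7-C9 at the methylene end of the alkene, and N3-C4 at the carbon that bears the methyl and ethyl groups. The vinyl case is drawn as `C=C[N:7]=[N+:8]=[N-:3].CC[C:4](C)=[CH2:9]>>C=C[N:7]1[N:8]=[N:3][C@:4](C)(CC)[CH2:9]1`. The new ring has five atoms: N7, N8, N3, C4 and C9. As drawn, N7-N8 drops to a single bond, C9-C4 drops to a single bond as well, and N8 and N3 end up joined by a double bond.

The one change is the group on N7: vinyl in `C=C[N:7]=[N+:8]=[N-:3]`, methylsulfonyl in `CS(=O)(=O)[N:7]=[N+:8]=[N-:3]`. This group stands directly on a reacting atom, one that gains a bond in the step, and it stays attached to N7 in the product. Three questions are open. What does the exchange do to the barrier? Does the bond at the substituted atom, N7-C9, differ between the two members at the transition state? And what of N3-C4, at the other end of the azide chain?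

Energies are given in electronic energy at ωB97M-V/def2-TZVP//B3LYP-D3(BJ)/def2-SVP in the gas phase and a barrier is counted from the separated molecules, unless something else is named. For the barrier, going from the methylsulfonyl member to the vinyl member raises the barrier in electronic energy above the separated molecules at ωB97M-V/def2-TZVP//B3LYP-D3(BJ)/def2-SVP in the gas phase by 1.4 kcal/mol, from 20.6 kcal/mol to 22.0 kcal/mol.

The transition states come next, beginning with the bond on the substituted atom and its partner at the opposite end of the ring. In the optimised structures, N7-C9 at the transition state of the methylsulfonyl member, 2.19 Å, and N3-C4, 2.17 Å, are about the same. For the other group, N7-C9 at the transition state of the vinyl member, 2.17 Å, and N3-C4, 2.15 Å, are about the same. To compare the progress of these bonds, a definition is needed: by bond order is meant the Wiberg bond order in the IAO basis, at B3LYP-D3(BJ)/def2-SVP. Set side by side, the two members are about the same in the N7-C9 distance, the N3-C4 distance, the share of its change in bond order that N7-C9 has made and the share of its change in bond order that N3-C4 has made, all at the transition state. As for the position along the path, the transition state is early in both members.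

The remaining question is where each step ends, with the five-membered ring closed. Here the reaction energy in electronic energy between the separate, relaxed molecules of the two sides at ωB97M-V/def2-TZVP//B3LYP-D3(BJ)/def2-SVP in the gas phase for the methylsulfonyl member, -31.8 kcal/mol, is higher than that for the vinyl member, -35.0 kcal/mol.

The geometry's own level offers a second view of the two barriers: the barrier in electronic energy above the separated molecules at B3LYP-D3(BJ)/def2-SVP in the gas phase for the methylsulfonyl member, 13.5 kcal/mol, is lower than that for the vinyl member, 15.1 kcal/mol.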